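How high is the barrier of the step `O=Cc1cccc([C:1]#[N+:5][S-:7])c1.N#C[C:4]#[C:3]C#N>>N#C[c:4]1[c:1](-c2cccc(C=O)c2)[n:5][s:7][c:3]1C#N` at each level of theory applied to it, and how far do the numbers differ from level to level?

Two bonds have to be made, C1-C4 and S7-C3, and no bond has to break. The nitrile sulfide holds the chain C1, N5, S7, with C1 carrying the benzene ring and its aldehyde group; the alkyne holds C3 and C4, each with a cyano group. C1-N5 and C4-C3 are triple as drawn on the left and become ring bonds on the right. The product `N#Cc1snc(-c2cccc(C=O)c2)c1C#N` has a five-membered ring of one sulfur, one nitrogen and three carbons. As drawn, from left to right, this step is a 1,3-dipolar cycloaddition of a nitrile sulfide to an alkyne.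

The saddle point and the minima on both sides were optimised at B3LYP-D3(BJ)/def2-SVP, and every other level is a single point on those geometries. What barrier does the geometry's own level give? What do the other levels give for this same saddle point? And how far does each of them stand from the geometry's own level?

What follows is electronic energy at B3LYP-D3(BJ)/def2-SVP in the gas phase wherever nothing else is named, with each barrier counted from the separated molecules. The saddle point of this step stands at a 1.8 kcal/mol barrier in electronic energy above the separated molecules at B3LYP-D3(BJ)/def2-SVP in the gas phase. The path also passes through a complex of `O=Cc1cccc(C#[N+][S-])c1` and `N#CC#CC#N`, and for that minimum the calculation has a 9.5 kcal/mol barrier in electronic energy above the complex of the two partners at B3LYP-D3(BJ)/def2-SVP in the gas phase. Counted from the complex of the two partners the barrier in electronic energy at B3LYP-D3(BJ)/def2-SVP in the gas phase is 7.7 kcal/mol higher than counted from the separated molecules. One caution: in a basis of this size each partner borrows the other's basis functions once the two are close, which lowers the complex and the transition state by a few kcal/mol against the separated molecules (basis-set superposition).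

Now the other levels, in the order that their names suggest. The single point that keeps the basis set of the geometry's own level gives a 10.9 kcal/mol barrier in electronic energy above the separated molecules at B3LYP/def2-SVP//B3LYP-D3(BJ)/def2-SVP in the gas phase. The second single point, with another functional and another basis set, gives a 5.0 kcal/mol barrier in electronic energy above the separated molecules at M06-2X/6-311+G(d,p)//B3LYP-D3(BJ)/def2-SVP in the gas phase.

What of the far end of the path, where the ring stands complete? The geometry's own level has a reaction energy in electronic energy between the separate, relaxed molecules of the two sides at B3LYP-D3(BJ)/def2-SVP in the gas phase that comes to -77.1 kcal/mol. The single point with the basis set kept has a reaction energy in electronic energy between the separate, relaxed molecules of the two sides at B3LYP/def2-SVP//B3LYP-D3(BJ)/def2-SVP in the gas phase that comes to -67.6 kcal/mol. The second single point has a reaction energy in electronic energy between the separate, relaxed molecules of the two sides at M06-2X/6-311+G(d,p)//B3LYP-D3(BJ)/def2-SVP in the gas phase that comes to -79.6 kcal/mol.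

That leaves the gap between each single point and the geometry's own level, for the barrier, taken in the same order of levels. Going from B3LYP-D3(BJ)/def2-SVP to B3LYP/def2-SVP//B3LYP-D3(BJ)/def2-SVP, in electronic energy in the gas phase, raises the barrier, counted from the separated molecules, by 9.1 kcal/mol. Going from B3LYP-D3(BJ)/def2-SVP to M06-2X/6-311+G(d,p)//B3LYP-D3(BJ)/def2-SVP, in electronic energy in the gas phase, raises the barrier, counted from the separated molecules, by 3.2 kcal/mol. Outside that comparison, ωB97M-V/def2-TZVP, which benchmarks usually find more accurate, gives this step a barrier of 3.6 kcal/mol above the separated molecules and a reaction energy of -88.9 kcal/mol on the same geometries.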